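The forecaster had the drawn structures and the list of changing bonds in front of it, and no number from the calculation. As a chemist I would start from the same drawing: `c1cccc([C@@H](c2c(=O)oc3c([c:6]2[O-:5])CCCCCC3)C2CC2)c1.c1cc(F)ccc1[CH2:2][Br:7]>>C1CC1[C@@H](c1ccccc1)c1c(oc2CCCCCCc2[c:6]1[O:5][CH2:2]c1ccc(F)cc1)=O.[Br-:7]`. The change drawn is a substitution of halide by an aryloxide.

The anion is built on a six-membered ring that holds one ring oxygen and a carbonyl group, and this ring is fused to an eight-membered carbon ring. Its negative charge is drawn on O5, which is bonded to C6. The ring carbon next to C6 on one side bears a branched carbon with a phenyl and a cyclopropyl group. In the fluorobenzyl bromide, C2 carries Br7 and the fluorinated benzene ring. Two bonds are at stake: O5-C2 forms and C2-Br7 breaks.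

The forecaster reasoned that the charge on O5 would be shared through the ring with the carbonyl group. It expected O5 to be a weak nucleophile for that reason, and a weak nucleophile should raise the barrier. It expected the groups on both sides of C6 to add to this by hindering the approach of O5. The forecaster judged the other partner favourable, since bromide should leave easily and the benzene ring should support the electron-poor carbon. The forecaster guessed one figure for the barrier from these points. The forecaster expected the step to release energy, since a carbon-oxygen bond would form and bromide would hold its charge well. It concluded that the transition state should be slightly early to central. It thought that a benzylic carbon should give somewhat long partial bonds as well, for both O5-C2 and C2-Br7.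

Now for the computed picture. OrbMol v2 (a neural network potential) supplied both energies and geometries. Throughout, barriers count from the complex of the two partners, as gas-phase electronic energy, save where noted. The climb comes out as a barrier of 18.5 kcal/mol. The blind forecast of 14.0 kcal/mol for the barrier ended up 4.5 kcal/mol too low. The path started from one initial conformer.

Next comes the transition state itself. Here, GFN2-xTB supplied charges and Wiberg bond orders. The two bonds at stake carry an O5-C2 bond order of 0.32 in the transition structure and a C2-Br7 bond order of 0.46. On the ring side of the oxygen, the computation finds a C6-O5 bond order of 1.35. The three reacting atoms form an angle O5-C2-Br7 of 167° at the saddle point. The substrate has given up charge at the transition state, and the fluorobenzyl bromide has taken up charge at the saddle point.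

Now the lengths. The fluorobenzyl bromide on the reactant side has C2-Br7 of length 1.97 Å at the start of the path. The saddle point shows a C2-Br7 length of 2.50 Å at the transition state. The forecast of 2.38 Å for C2-Br7 ended up 0.12 Å too short. Turning to the new bond, the product has O5-C2 measuring 1.45 Å at the path's product end, and the saddle point shows O5-C2 measuring 2.04 Å in the transition structure. The guess of 2.03 Å for O5-C2 turned out 0.01 Å too short. The potential was fitted to ωB97M-V in def2-TZVPD.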